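Which bonds have to be made and broken in the step `C[SiH:1](C)[CH2:7][C:3](C(F)F)=[O:5]>>C[SiH:1](C)[O:5][C:3](C(F)F)=[CH2:7]`?

The step drawn here, read from left to right, is a 1,3-shift of a silyl group from carbon to oxygen.

The bond to be made is Si1-O5, and the bond to be broken is Si1-C7. Those two bonds share the silicon atom Si1. The other two changes lie along the chain that links C7 to O5: C7-C3 rises to a double bond, and C3-O5 drops to a single bond. Four labelled atoms take part, and each of the four changing bonds joins two of them.

Now look at the reactant, one reacting atom at a time. Si1 carries two methyl groups and one hydrogen, and its fourth bond joins it to C7. C7 is a methylene carbon with two hydrogens, set between Si1 and C3. C3 is the carbonyl carbon: it is double-bonded to O5, singly bonded to C7, and it bears a difluoromethyl group, whose carbon holds two fluorines and one hydrogen. O5 is bonded to C3 alone. The reactant is a ketone, neutral and open-chain, with no ring in it as drawn.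

The two methyl groups and the hydrogen on Si1 stay on that atom on both sides of the arrow, and the difluoromethyl group stays on C3. Nothing enters and nothing leaves: one molecule stands on each side, and the two are isomers.

What is new in the product is the Si1-O5 bond and the double bond C7-C3: O5 now links Si1 to C3, and C7 is a methylene end bearing its two hydrogens.

Counted from the reactant at its lowest located minimum; in this class one molecule passes through the saddle point; all at B3LYP-D3(BJ)/def2-SVP in the gas phase, the geometries and harmonic frequencies too.

Zero-point energy is what a molecule's vibrations keep at absolute zero; a barrier takes in its change from starting point to saddle point.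

In electronic energy 37.8 kcal/mol, with zero-point energy 36.7 kcal/mol: this reaction's correction comes to -1.1 kcal/mol.

135 reactions counted for the class: a median correction of -1.0 kcal/mol, four in five between -1.2 kcal/mol and -0.8 kcal/mol.

What to try on a further reaction of the class: take off 1.0 kcal/mol, allow a margin of 0.2 kcal/mol; at least four cases in five stayed inside that.

37.8 kcal/mol less 1.0 kcal/mol leaves 36.8 kcal/mol; computed: 36.7 kcal/mol; the gap, 0.1 kcal/mol, lies inside the margin.

How often such an estimate holds was counted on some computed cases of the class; for further cases it may hold less often.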